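`FC(F)[C:7]1=[CH:8][C@@H:4](c2ccccc2)[N:9]=[N:5][CH2:2]1`

What can be taken from the drawing alone, and what cannot? Start with the ring. The reactant is a six-membered ring that holds two adjacent nitrogens. C4 carries one hydrogen and a phenyl group, and it is bonded to N9. C2 is a methylene carbon bonded to N5. N9 and N5 are joined by a double bond, so the two atoms that leave as dinitrogen sit side by side in the ring. C7 carries the difluoromethyl group and stands next to C2. C8 carries one hydrogen and stands next to C4, and C7 and C8 share the ring's carbon-carbon double bond. The phenyl group is thus on a carbon that loses a nitrogen, and the difluoromethyl group is on the neighbour of the other such carbon.

As drawn, the step is `FC(F)[C:7]1=[CH:8][C@@H:4](c2ccccc2)[N:9]=[N:5][CH2:2]1>>FC(F)[C:7](/[CH:8]=[CH:4]/c1ccccc1)=[CH2:2].[N:9]#[N:5]`.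

As drawn, from left to right, this step is a retro-Diels-Alder loss of dinitrogen from a 3,6-dihydropyridazine to a diene.

Now the bookkeeping, which needs only the two sides of the arrow. C4-N9 breaks and C2-N5 breaks, and those are the only two bonds drawn as lost. No new bond joins atoms that were apart. C4-C8 rises to a double bond, C7-C2 rises to a double bond, C8-C7 drops to a single bond, and N5-N9 rises to a triple bond. The carbon skeleton that remains is an open chain with the phenyl group at one end and a methylene group at the other, and the difluoromethyl group stays on C7.

A sceptic takes none of this as an answer, for the drawing says which bonds differ and stops there. Three things remain to be known. How high is the barrier on the way? Where on the path does the transition state lie? And do C4-N9 and C2-N5 change together or one after the other?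

Answers need a common yardstick. Barriers are counted from the minimum at the reactant end of the path; unless something else is named they are given in electronic energy, in the gas phase, at B3LYP-D3(BJ)/def2-SVP. Bond orders are Wiberg bond orders in the IAO basis.

The thing to look at in the ring is the pair of carbon-nitrogen bonds: at 2% of the stretch of the path in which the bonds change the electronic energy at B3LYP-D3(BJ)/def2-SVP in the gas phase is 2.2 kcal/mol above the minimum at the reactant end of the path, with C4-N9 at 1.62 Å (bond order 0.83), C2-N5 at 1.53 Å (0.92).

That gives one place and one height, and the summit is still open. How high is it? The summit comes as a 6.1 kcal/mol barrier in electronic energy above the minimum at the reactant end of the path at B3LYP-D3(BJ)/def2-SVP in the gas phase, and a second witness gives a 10.5 kcal/mol barrier in electronic energy above the minimum at the reactant end of the path at ωB97M-V/def2-TZVP//B3LYP-D3(BJ)/def2-SVP in the gas phase.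

Where on the path does that summit lie? The transition state comes at 28% of the stretch of the path in which the bonds change. Judged by how far the bond changes have come, the transition state is early.

What of the two carbon-nitrogen bonds: one after the other, or together? Along the path the bonds change in one stage. Each bond has its own mark as well: C4-N9 is half changed at 31% of the stretch of the path in which the bonds change, and C2-N5 is half changed at 43% of that stretch.

What remains of each of the two? The same pair of bonds is the thing to look at again: at 96% of the stretch of the path in which the bonds change the electronic energy at B3LYP-D3(BJ)/def2-SVP in the gas phase is 23.6 kcal/mol below the minimum at the reactant end of the path, with C4-N9 at 2.52 Å (bond order 0.05), C2-N5 at 2.50 Å (0.06). At 96% of that stretch the path is not yet at its end: the energy there lies 12.6 kcal/mol above the minimum at the product end of the path. The step has a reaction energy in electronic energy between the minima at the two ends of the path at B3LYP-D3(BJ)/def2-SVP in the gas phase that comes to -36.2 kcal/mol.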